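Which bonds change when the nitrile oxide and the alkyne of `CC(=O)[C:3]#[N+:2][O-:1].C[C:6]#[CH:5]>>CC(=O)[c:3]1[n:2][o:1][cH:5][c:6]1C` join, and how high is the barrier of this step?

Two bonds have to be made, C3-C6 and O1-C5, and none has to be broken outright. Every pair of atoms joined in the reactants stays joined in the product. C3-N2 drops from a triple bond to a ring bond, and C6-C5 drops from a triple bond to a ring bond.

The nitrile oxide supplies the chain O1, N2, C3, with the acetyl group on C3, a formal positive charge on N2 and a formal negative charge on O1. The alkyne supplies C5 and C6: C5 is the end carbon and bears the hydrogen, and C6 bears the methyl group. The labels fix which end meets which: O1 joins C5 and C3 joins C6, so the carbon with the methyl group stands next to the carbon with the acetyl group in the product.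

A count atom by atom gives the same result. C3 keeps the acetyl group and N2 and takes on C6. C6 keeps the methyl group and C5 and takes on C3. C5 keeps its hydrogen and C6 and takes on O1. O1 keeps N2 and takes on C5. N2 gains no new neighbour and stays between O1 and C3. The product is an isoxazole, a five-membered ring running O1, N2, C3, C6, C5 and back to O1, and it carries no formal charges.

Both new bonds belong to the same step: there is one saddle point between the complex of the partners and the product, and at it the reacting atoms form a ring of five atoms.

No structure was relaxed in a solvent: each number there rests on single points at the gas-phase geometries and is set against the gas phase; energies are electronic, at B3LYP-D3(BJ)/def2-SVP, the barrier counted from the complex of the two partners; 0.5 kcal/mol or less counts as about the same. For this saddle point the calculation finds a barrier of 15.0 kcal/mol in the gas phase. With the conductor-like model, acetonitrile raises the barrier by 1.4 kcal/mol; toluene raises it by 0.7 kcal/mol. With SMD, acetonitrile raises the barrier by 1.8 kcal/mol; toluene raises it by 1.2 kcal/mol. Which of the two continuum models is used, the conductor-like one or SMD, moves the barrier by no more than 0.5 kcal/mol for either solvent. Charges are IAO charges. The labelled atoms are O1, N2 and C3 of the nitrile oxide and C5 and C6 of the alkyne; C3-C6 and O1-C5 are the new bonds at them, C3-N2 and C6-C5 drop from triple bonds to ring bonds, and N2-O1 is drawn as a single bond on both sides. The labelled atoms bear 0.25 e less charge, whatever its sign, at the transition state than at the reactant end of the path. Of every 100 steps computed alike whose labelled atoms bear over 0.10 e less charge, signs aside, at the transition state, acetonitrile in the conductor-like model lowers the barrier in 31, leaves it about the same in 35 and raises it in 34: this step is one of the 34 with the higher barrier; in SMD acetonitrile raises this step's barrier.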